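`[CH2:8]=[S+:1][O-:4].C[C:2](C)=[CH:9]C=O>>C[C:2]1(C)[O:4][S:1][CH2:8][C@@H:9]1C=O`

`[CH2:8]=[S+:1][O-:4].C[C:2](C)=[CH:9]c1cccnc1>>C[C:2]1(C)[O:4][S:1][CH2:8][C@@H:9]1c1cccnc1`

The two reactions drawn here belong to one class: read from left to right, each is a 1,3-dipolar cycloaddition of a sulfine (a thiocarbonyl oxide) to an alkene.

One group separates the two structures: the formyl member carries a formyl group on C9 of the alkene, and the 3-pyridyl member carries a 3-pyridyl group on that same atom. The remaining atoms are common to both reactions. The dipole is the parent sulfine, whose methylene carbon C8 is doubly bonded to the positively charged sulfur S1, and S1 in turn bears the negatively charged oxygen O4. The alkene has its double bond between C2, which bears two methyl groups, and C9, which bears one hydrogen and the varied group. In the pyridine ring, one ring carbon separates the nitrogen from the carbon bound to C9. In both reactions two new bonds form: C8-C9 links the methylene end of the dipole to the alkene, and O4-C2 links the oxygen to the dimethyl-substituted carbon. C8-S1 drops to a single bond, and C9-C2 drops to a single bond. No bond breaks as drawn. The varied group therefore stands directly on a reacting atom that gains a bond. Each product is a saturated ring of five atoms, in the sequence C2, O4, S1, C8, C9, and C9 is a stereocentre as drawn.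

Which barrier is the lower is said only for gaps over 1.0 kcal/mol; one set of geometries, from B3LYP-D3(BJ)/def2-SVP, serves both kinds of energy, and the harmonic frequencies come from there too; the barriers are told at B3LYP-D3(BJ)/def2-SVP, in the gas phase, all of them; the zero of both barriers is the separated molecules; the free energies are for 298.15 K, each molecule taken as an ideal gas at 1 atm; two freely moving molecules have become one body at the saddle point, which trades translation and rotation for vibration, and the free energy counts this trade where the electronic energy does not. In electronic energy the barrier is 6.4 kcal/mol for the formyl member and 7.4 kcal/mol for the 3-pyridyl member; the gap, 1.0 kcal/mol, is too close to call. In free energy the calculation gives 20.5 kcal/mol for the formyl member and 21.7 kcal/mol for the 3-pyridyl member, a gap of 1.2 kcal/mol with the formyl member as the lower. The formyl member's barrier moves by +14.1 kcal/mol from electronic energy to free energy, the 3-pyridyl member's by +14.3 kcal/mol; the gap, the 3-pyridyl member's barrier less the formyl member's, goes from +1.0 kcal/mol to +1.2 kcal/mol: a move of 0.2 kcal/mol. With 436 pairs of 356 reactions of this class counted, by size, the median move is 14.8 kcal/mol for a barrier and 0.4 kcal/mol for a gap, and eight gaps of ten move by 0.8 kcal/mol or less; where the gap is called in electronic energy, in 297 pairs, the order holds in free energy in 245, turns in none and is too close to call in 52; this pair is one of those counted. For a further pair of this class, the gap in electronic energy stands for the gap in free energy, give or take 0.8 kcal/mol in eight cases of ten; against a gap's 0.4 kcal/mol, a barrier's own median move is 14.8 kcal/mol: twice as much or more; none of these numbers says how accurate the harmonic treatment is. Here the gap moves by 0.2 kcal/mol and so lies within the 0.8 kcal/mol that eight of ten keep; the order of the two is too close to call in electronic energy and called in free energy, with the formyl member the lower.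

How often such an estimate holds was counted on some computed cases of the class; for further cases it may hold less often.

A basis as small as def2-SVP describes oxidised sulfur poorly. The electronic barriers are better taken from ωB97M-V/def2-TZVP, which on the same geometries gives 16.4 kcal/mol for the formyl member and 18.2 kcal/mol for the 3-pyridyl member.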